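`C/[CH:7]=[CH:3]/[CH:6]=[CH:8]/C#N.FC(F)(F)[CH:9]=[O:1]>>C[C@H:7]1[CH:3]=[CH:6][C@@H:8](C#N)[C@H:9](C(F)(F)F)[O:1]1`

`C/[CH:7]=[CH:3]/[CH:6]=[CH:8]/C#N.C[CH:9]=[O:1]>>C[C@@H:7]1[CH:3]=[CH:6][C@H:8](C#N)[C@@H:9](C)[O:1]1`

The two reactions drawn here belong to one class: read from left to right, each is a hetero-Diels-Alder reaction of a diene with a heterodienophile.

The single change between the two structures lies on C9: the trifluoromethyl member carries a trifluoromethyl group there, and the methyl member carries a methyl group. The heterodienophile is thus trifluoroacetaldehyde in the trifluoromethyl member and acetaldehyde in the methyl member; in each, C9 is the aldehyde carbon, doubly bonded to O1 and bearing one hydrogen. The diene is common to both reactions. It is an open chain with one double bond between C7 and C3 and another between C6 and C8, a methyl group on C7 and a cyano group on C8. In both reactions, C8-C9 forms and C7-O1 forms, and the drawing shows no bond that breaks outright. C3-C7 drops to a single bond, C8-C6 drops to a single bond, C9-O1 drops to a single bond, and C6-C3 rises to a double bond. The varied group therefore stands directly on an atom that gains a bond. Each product is a dihydropyran, a six-membered ring of O1, C7, C3, C6, C8 and C9. All three substituents stay on their carbons, and C7, C8 and C9 are stereocentres as drawn.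

For either member a barrier is the height above the separated molecules; electronic energy and the gas phase hold for every barrier here; two barriers that lie 1.0 kcal/mol or less apart count as too close to call; the geometries come from B3LYP-D3(BJ)/def2-SVP for both levels. Each member's transition state is the exo one; the endo paths are not compared here.

At B3LYP-D3(BJ)/def2-SVP the barrier is 11.8 kcal/mol for the trifluoromethyl member and 19.8 kcal/mol for the methyl member: the two lie 8.0 kcal/mol apart, and the trifluoromethyl member has the lower barrier.

At B3LYP-D3(BJ)/def2-TZVP one finds a barrier of 17.1 kcal/mol for the trifluoromethyl member and of 23.4 kcal/mol for the methyl member; the trifluoromethyl member's is the lower by 6.3 kcal/mol.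

The barriers move by +5.3 kcal/mol for the trifluoromethyl member and by +3.6 kcal/mol for the methyl member between B3LYP-D3(BJ)/def2-SVP and B3LYP-D3(BJ)/def2-TZVP; the methyl member's barrier less the trifluoromethyl member's makes a gap of +8.0 kcal/mol before the change and of +6.3 kcal/mol after, a move of 1.7 kcal/mol.

Among 509 counted pairs that 516 reactions of the class form, a gap moves by 0.3 kcal/mol in the median where a barrier moves by 3.8 kcal/mol (sizes alone), and by 0.9 kcal/mol or less in eight pairs of ten; where the gap is called at B3LYP-D3(BJ)/def2-SVP, in 357 pairs, the order holds at B3LYP-D3(BJ)/def2-TZVP in 334, turns in 1 and is too close to call in 22; this pair is one of those counted.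

With a further pair of the class in view, take the gap at B3LYP-D3(BJ)/def2-SVP as the estimate of the gap at B3LYP-D3(BJ)/def2-TZVP, usually to within 0.9 kcal/mol; against a gap's 0.3 kcal/mol, a barrier's own median move is 3.8 kcal/mol: twice as much or more; none of these numbers says how accurate either level is.

Worked on this pair: a move of 1.7 kcal/mol, beyond the 0.9 kcal/mol that eight of ten keep; the pair's order holds: the trifluoromethyl member has the lower barrier at B3LYP-D3(BJ)/def2-SVP and at B3LYP-D3(BJ)/def2-TZVP.

How often such an estimate holds was counted on some computed cases of the class; for further cases it may hold less often.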